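Question: how high is the barrier for the addition of `[N-]=[N+]=Nc1cccc(Cl)c1` to `C=C(C)C`, and what does its transition state look like?

The forecaster could see the drawn structures, the list of bonds that change, and the level and medium of the calculation. It could see no energy, no length and no bond order. The whole reaction reads `Clc1cccc([N:5]=[N+:3]=[N-:6])c1.C[C:4](C)=[CH2:7]>>C[C:4]1(C)[N:5](c2cccc(Cl)c2)[N:3]=[N:6][CH2:7]1`. To fix the names, partner A is `[N-:6]=[N+:3]=[N:5]c1cccc(Cl)c1`, which bears N3, N5 and N6, and partner B is `[CH2:7]=[C:4](C)C`, which bears C4 and C7. As drawn, N5 bears the chlorophenyl ring and N6 is the terminal nitrogen of the chain of three nitrogens. C4 bears two methyl groups, and C7 is the methylene end of the double bond. N5-C4 forms and N6-C7 forms, so a ring of five atoms closes, made of C4, N5, N3, N6 and C7. The product is `CC1(C)CN=NN1c1cccc(Cl)c1`.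

The forecaster reasoned that the two methyl groups on C4 push up the filled pi orbital of the alkene, so that the leading orbital interaction should run from the alkene into the empty orbital of the azide. It thought that N6 has the largest coefficient in that empty orbital and that C7 has the largest coefficient in the filled one. N6-C7 was therefore expected to be the shorter of the two new bonds at the saddle point. N5-C4 was expected to stay the longer one, since the forecaster thought the carbon with two methyl groups and the nitrogen with the aryl ring a harder pair to join. The forecaster judged that the chlorine on the ring should help the barrier slightly, and that the addition should still be moderately demanding. The forecaster argued that dipole and alkene meet at long distance with only mild distortion of either. The saddle point should then lie midway along the path, and the forecaster called it central.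

Now to the optimised saddle point, where the reacting atoms form a ring of five atoms. The geometry comes first, bond by bond. The bond from the aryl-bearing nitrogen to the dimethyl carbon appears as N5-C4 measuring 2.27 Å at the transition state. On that distance, the forecast of 2.45 Å for N5-C4 is 0.18 Å longer than the calculated value. The other new bond, from the terminal nitrogen to the methylene carbon, is found as N6-C7 measuring 2.06 Å. The forecast of 2.15 Å for N6-C7 is 0.09 Å longer than the calculated value and counts as a hit. For scale, the closed ring has N5-C4 measuring 1.49 Å at the product end of the path and N6-C7 measuring 1.47 Å.

The next question is how far the bonding has come at this point. A word on definitions: by bond order is meant the Wiberg bond order in the IAO basis, by charge the IAO charge, at B3LYP-D3(BJ)/def2-SVP. In those terms N5-C4 has made 28% of its change in bond order at the transition state, and N6-C7 has made 41% of its change in bond order. For the pair, the two forming bonds have made 34% of their change in bond order on average. The same analysis yields a synchronicity of 0.81 at the transition state, and along the path the bonds change in one stage. Where the saddle point lies on the path is then settled: the blind forecast that the transition state would be central does not hold: the saddle point is early.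

What passes between the two molecules there can be read from the fragment charges: partner B has given up 0.14 e of charge at the transition state. Among the frontier orbitals, the gap from the HOMO of partner A to the LUMO of partner B at B3LYP-D3(BJ)/def2-SVP, 7.1 eV, is larger than the gap from the HOMO of partner B to the LUMO of partner A at B3LYP-D3(BJ)/def2-SVP, 5.4 eV.

The energy remains. As a convention, the level is ωB97M-V/def2-TZVP//B3LYP-D3(BJ)/def2-SVP in the gas phase and the energies are given in electronic energy, unless something else is named; a barrier is counted from the separated molecules. The price of bending each molecule into its shape at the saddle point is available at the level of the geometry: the electronic distortion energy of partner A at B3LYP-D3(BJ)/def2-SVP in the gas phase, 22.8 kcal/mol, is larger than that of partner B, 8.7 kcal/mol. The full account at that level is that the 22.8 kcal/mol of electronic energy to distort partner A, the 8.7 kcal/mol of electronic energy to distort partner B and the electronic interaction energy of -18.5 kcal/mol between them add up to the barrier of 13.0 kcal/mol in electronic energy above the separated molecules at B3LYP-D3(BJ)/def2-SVP in the gas phase. A continuum of solvent has been tried as well: going from the gas phase to the SMD (solvation model based on density) continuum model of acetonitrile at B3LYP-D3(BJ)/def2-SVP, in electronic energy, moves the barrier, counted from the separated molecules, by 0.6 kcal/mol, which counts as about the same. The ring closure itself has a reaction energy in electronic energy between the separate, relaxed molecules of the two sides at ωB97M-V/def2-TZVP//B3LYP-D3(BJ)/def2-SVP in the gas phase that comes to -28.8 kcal/mol. With the larger basis set the other functionals can be set beside one another; one of them returns a barrier of 22.3 kcal/mol in electronic energy above the separated molecules at M06-2X/def2-TZVP//B3LYP-D3(BJ)/def2-SVP in the gas phase, and another a barrier of 16.3 kcal/mol in electronic energy above the separated molecules at PBE0-D3(BJ)/def2-TZVP//B3LYP-D3(BJ)/def2-SVP in the gas phase. The answer to the question of height is a barrier of 19.7 kcal/mol in electronic energy above the separated molecules at ωB97M-V/def2-TZVP//B3LYP-D3(BJ)/def2-SVP in the gas phase. Against this value, the blind forecast of 19.0 kcal/mol for the barrier in electronic energy above the separated molecules at ωB97M-V/def2-TZVP//B3LYP-D3(BJ)/def2-SVP in the gas phase lies 0.7 kcal/mol under the calculated value and counts as a hit.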